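`C/[N:1]=[C:3](C)/[CH:2]=[C:9](\C)O`

A ring of four atoms, N1, C3, C2 and C9, stands at the saddle point of this reaction: `C/[N:1]=[C:3](C)/[CH:2]=[C:9](\C)O>>C[N:1]1[C:3](C)=[CH:2][C:9]1(C)O`.

The class of this step gathers steps that start from one molecule, drawn from a public data set and recomputed at one level, in each of which, as here, a carbon-nitrogen bond forms, a carbon-carbon single bond becomes a double bond, a carbon-carbon double bond becomes a single bond and a carbon-nitrogen double bond becomes a single bond. In the steps of one class the same bonds change and the same ones share an atom; the members have at most 9 non-hydrogen atoms.

What does the reactant hold at these four atoms? It is an open chain of them, with two double bonds joined by one single bond. N1 bears a methyl group and is double-bonded to C3. C3 bears a second methyl group and is single-bonded to C2. C2 bears one hydrogen and is double-bonded to C9. C9, the other end of the chain, bears a third methyl group and a hydroxyl group.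

Which bonds change between them? The two ends of the chain join: C9-N1 forms. C9-C2 drops to a single bond, C3-C2 rises to a double bond, and C3-N1 drops to a single bond.

What is new in the product, `C[C:3]1=[CH:2][C:9](C)(O)[N:1]1C`? It is a four-membered ring, and its one double bond is C3-C2. N1 now bears three single bonds, and C9 bears its methyl and hydroxyl groups beside its ring bonds to N1 and C2.

The two barriers told here count from the minimum at the reactant end of the path; in this class one molecule passes through the saddle point; all at B3LYP-D3(BJ)/def2-SVP in the gas phase, the geometries and harmonic frequencies too. To the electronic barrier is added the change in zero-point energy, the energy that a molecule's vibrations keep even at absolute zero. This step's barrier is 35.2 kcal/mol in electronic energy and 34.3 kcal/mol with zero-point energy: a correction of -0.9 kcal/mol. 212 steps of the class are counted: their median correction is -1.3 kcal/mol, and four of five run from -2.0 kcal/mol to -0.8 kcal/mol; this step's correction lies inside that range. The rule to carry over: electronic barrier less 1.3 kcal/mol gives the barrier with zero-point energy, within 0.7 kcal/mol for at least four in five counted steps. On this step the rule predicts 33.9 kcal/mol, the calculation finds 34.3 kcal/mol, 0.4 kcal/mol away, inside the margin.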